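`C/[N+:6]([CH2-:7])=[CH:4]/[C:1](C)=O.C[Se][CH:3]=[CH2:2]`

The bonds to be made are C4-C3 and C7-C2, and the reaction as drawn is `C/[N+:6]([CH2-:7])=[CH:4]/[C:1](C)=O.C[Se][CH:3]=[CH2:2]>>C[Se][C@@H:3]1[C@@H:4]([C:1](C)=O)[N:6](C)[CH2:7][CH2:2]1`. As drawn, from left to right, this step is a 1,3-dipolar cycloaddition of an azomethine ylide to an alkene. The left side holds two molecules. In the ylide, N6 carries a methyl group and a formal positive charge; it is double-bonded to C4 and single-bonded to C7, a methylene carbon with the formal negative charge. C4 bears one hydrogen and an acetyl group, attached through its carbonyl carbon C1. The alkene is methyl vinyl selenide: C3 bears one hydrogen and the methylseleno group, and C2 is a methylene end. The right side holds one neutral molecule, a pyrrolidine, whose five-membered ring runs N6, C4, C3, C2, C7. C3-C2 drops to a single bond. The double bond at N6 also appears as a single bond on this side, and both formal charges are gone. No bond breaks outright. C4 and C3, neighbours in the ring, are the two stereocentres of the product as drawn. One set of geometries, optimised at B3LYP-D3(BJ)/def2-SVP, serves both levels; a reaction energy is the difference between the separate, relaxed molecules of the two sides; electronic energies in the gas phase are used throughout. This step's reaction energy reads -49.3 kcal/mol at B3LYP-D3(BJ)/def2-SVP and -55.3 kcal/mol at ωB97M-V/def2-TZVP, a shift of -6.0 kcal/mol. In this class, with 449 steps counted, shifts run from -8.5 kcal/mol to -5.0 kcal/mol in eight cases of ten, with a median of -6.9 kcal/mol; among those counted, this step lies inside that span. For a further step in this class, take 6.9 kcal/mol off the value at B3LYP-D3(BJ)/def2-SVP, and the result estimates that step's reaction energy at ωB97M-V/def2-TZVP, with a margin of 1.9 kcal/mol, that span's farthest reach from its median; such a margin covers the move from one level to the other and says nothing of the error left at the second. This step by the rule: -49.3 kcal/mol less 6.9 kcal/mol comes to -56.2 kcal/mol; the calculation at ωB97M-V/def2-TZVP has -55.3 kcal/mol; the two values lie 0.9 kcal/mol apart, inside the margin.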